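Question: how high is the barrier when `N#CCOC(N)=O` gives up carbon dioxide and closes to `NC1=NC1`, and what does the transition state look like?

The forecaster could see the drawn structures, the list of bonds that change, and the level and medium of the calculation. It could see no energy, no length and no bond order. The labelled reaction is `O=[C:1]([O:2][CH2:3][C:8]#[N:5])[NH2:6]>>[N:5]1=[C:8]([NH2:6])[CH2:3]1.O=[C:1]=[O:2]`. Read off the drawing, the carbamate carbon C1 carries the amino nitrogen N6 and the oxygen O2. O2 is bonded to the methylene carbon C3, and C3 carries the cyano group made of C8 and N5. On the way to the products C3-O2 breaks and C1-N6 breaks, which sets carbon dioxide free. N6-C8 forms and C3-N5 forms, so the product holds a ring of three atoms, N5, C8 and C3, with the amino group on C8.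

From these structures the forecaster reasoned that nothing in the step would come easily. It thought that both bonds to be broken should be strong ones. It expected that the cyano group would have to bend sharply so that both of its atoms could be reached from the same side of the chain. The forecaster judged that the small product ring would be costly to build. Only the stable carbon dioxide fragment and the short tether were thought to help, and on balance a very large barrier was expected. The forecaster argued that much bond breaking should come before the ring closure pays anything back, so the saddle point was expected to lie late on the path. The two new bonds should then be partly made but still long. The forecaster thought that the attack of N6 on C8 should be the more natural event, and it expected the cost of the ring to appear as C3 closes onto N5. N6-C8 was therefore guessed to be the shorter of the two new contacts.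

Now to the calculation, starting with the geometry. At the saddle point the reacting atoms form a ring of six atoms, and the structure has a single imaginary frequency of 566i cm-1. The amino nitrogen has come close to the cyano carbon: the optimised structure shows N6-C8 at 1.54 Å at the transition state. On this distance, the forecast of 1.85 Å for N6-C8 was 0.31 Å too long. The ring-closing contact is found as C3-N5 at 2.19 Å. The forecast of 2.05 Å for C3-N5 was 0.14 Å too short, which counts as a hit. The two bonds to be given up stand as C3-O2 at 2.01 Å and C1-N6 at 1.71 Å.

The next question is what the climb costs. For the energies, barriers are counted from the minimum at the reactant end of the path; unless something else is named they are given in electronic energy, in the gas phase, at ωB97M-V/def2-TZVP//B3LYP-D3(BJ)/def2-SVP. The calculation gives a barrier in electronic energy above the minimum at the reactant end of the path at ωB97M-V/def2-TZVP//B3LYP-D3(BJ)/def2-SVP in the gas phase that comes to 78.8 kcal/mol. Against this number, the blind forecast of 70.0 kcal/mol for the barrier in electronic energy above the minimum at the reactant end of the path at ωB97M-V/def2-TZVP//B3LYP-D3(BJ)/def2-SVP in the gas phase was 8.8 kcal/mol too low. The step as a whole has a reaction energy in electronic energy between the minima at the two ends of the path at ωB97M-V/def2-TZVP//B3LYP-D3(BJ)/def2-SVP in the gas phase that comes to 15.5 kcal/mol.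

What remains is how far along the path the saddle point lies. Here by bond order is meant the Wiberg bond order in the IAO basis, by charge the IAO charge, at B3LYP-D3(BJ)/def2-SVP. For the two new bonds, N6-C8 has covered 63% of the way to its product bond order at the transition state, and C3-N5 has covered 47% of the way to its product bond order. For the two bonds of the carbamate, C3-O2 has covered 67% of the way to its product bond order, and C1-N6 has covered 48% of the way to its product bond order. Over the whole set, the four forming and breaking bonds have made 56% of their change in bond order on average. As to the place of the transition state, the blind forecast that the transition state would be late does not hold: the saddle point is central.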